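`CCOC(=O)[C:8]1=[C:3](c2ccccc2)[O:10][C:2](=[O:5])[C:6]1=[O:4]>>CCOC(=O)[C:8]([C:3](c1ccccc1)=[O:10])=[C:6]=[O:4].[C-:2]#[O+:5]`

`O=C(C(F)(F)F)[C:8]1=[C:3](c2ccccc2)[O:10][C:2](=[O:5])[C:6]1=[O:4]>>[O+:5]#[C-:2].O=C(C(F)(F)F)[C:8]([C:3](c1ccccc1)=[O:10])=[C:6]=[O:4]`

The two reactions shown share their class: either one, taken from left to right as drawn, is a loss of carbon monoxide from a furan-2,3-dione to an alpha-oxoketene.

The ethoxycarbonyl member and the trifluoroacetyl member share the same core. On the left-hand side of each stands one molecule, built on a five-membered ring of C8, C3, O10, C2 and C6, with a phenyl group on C3, the carbonyl oxygen O5 on C2 and the carbonyl oxygen O4 on C6. On the right-hand side of each stand two molecules: carbon monoxide, made up of C2 and O5, and an open-chain ketene. In that ketene, C8 carries C6 with O4 as the ketene end, and C3 with O10 as a benzoyl carbonyl.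

Reading the drawing, the same changes apply to both members. O10-C2 breaks and C2-C6 breaks, and the five-membered ring is gone. No pair of atoms gets a bond that it lacked on the left-hand side; the other changes are in bond type. C3-O10 rises to a double bond, C6-C8 rises to a double bond, C2-O5 rises to a triple bond, and C8-C3 drops to a single bond.

The one group that is changed stands on C8: the ethoxycarbonyl member has an ethoxycarbonyl group there, the trifluoroacetyl member a trifluoroacetyl group. On each side it sits directly on C8, itself one of the atoms whose bonds change, a ring atom on the left-hand side and a chain atom on the right-hand side.

What is compared throughout is the reaction energy at B3LYP-D3(BJ)/def2-SVP in the gas phase; lower means further towards the negative; at 1.0 kcal/mol or less apart, two reaction energies are too close to call; for both members the reaction energy is taken between the separate, relaxed molecules of the two sides, right-hand side less left-hand side; the same structures, optimised at B3LYP-D3(BJ)/def2-SVP, are used for both kinds of energy, and the harmonic frequencies come from that level; each free energy is that of ideal gases at 1 atm and 298.15 K; one molecule ends as two in both reactions: translation and rotation are gained at the cost of vibration, a gain of entropy that the free energy counts and the electronic energy does not.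

In electronic energy the reaction energy of the ethoxycarbonyl member is 22.0 kcal/mol and that of the trifluoroacetyl member 21.0 kcal/mol: too close to call, the difference being 1.0 kcal/mol.

In free energy the ethoxycarbonyl member shows a reaction energy of 6.1 kcal/mol, the trifluoroacetyl member one of 4.7 kcal/mol: the trifluoroacetyl member is lower in reaction energy by 1.4 kcal/mol.

Subtracting the ethoxycarbonyl member's reaction energy from the trifluoroacetyl member's gives the energy of a formal exchange: the trifluoroacetyl member's reaction forwards, the ethoxycarbonyl member's backwards.

The shifts from electronic energy to free energy are -15.9 kcal/mol (the ethoxycarbonyl member) and -16.3 kcal/mol (the trifluoroacetyl member); that takes the difference from -1.0 kcal/mol to -1.4 kcal/mol: a change of 0.4 kcal/mol.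

Within the class (341 counted pairs from 235 reactions), signs aside, the median is 15.7 kcal/mol for a reaction energy's shift and 0.3 kcal/mol for a difference's change, and 0.6 kcal/mol bounds the change in eight pairs out of ten; ranking is possible in electronic energy for 196 pairs: in free energy the ranking comes out the same in 188, opposite in none, too close to call in 8; this pair was itself counted.

For a pair of the class that was not counted, the difference in free energy can be put equal to the one in electronic energy, a rule that is off by 0.6 kcal/mol or less eight times out of ten; the ranking is kept in 188 of 196 ranked pairs; for a single reaction energy the median shift is 15.7 kcal/mol, two times the difference's 0.3 kcal/mol or more; the 0.6 kcal/mol reflects how the differences scatter, not how accurate the harmonic treatment is.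

This pair: a change of 0.4 kcal/mol in the difference, within the 0.6 kcal/mol that covers eight pairs in ten; no ranking can be given in electronic energy; in free energy the trifluoroacetyl member is the lower.

How often such an estimate holds was counted on some computed cases of the class; for further cases it may hold less often.

The electronic reaction energies are better taken from ωB97M-V/def2-TZVP, which on the same geometries gives +12.2 kcal/mol for the ethoxycarbonyl member and +11.0 kcal/mol for the trifluoroacetyl member. In free energy that makes -3.7 kcal/mol for the ethoxycarbonyl member and -5.3 kcal/mol for the trifluoroacetyl member, which is downhill, not uphill.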